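`[OH:7][c:11]1[cH:9]c(c(O)[c:10]([O:2]C)[c:4]1-[c:12]1[c:8](ccc([cH:6]1)O)[OH:1])-c1ccccc1`

We begin at C4-C12, the bond between the ring that carries the methoxy group on C10 and the ring that carries the hydroxy group on C8. Here is the whole molecule on the board: `[OH:7][c:11]1[cH:9]c(c(O)[c:10]([O:2]C)[c:4]1-[c:12]1[c:8](ccc([cH:6]1)O)[OH:1])-c1ccccc1`. Start and end are drawn alike, with no bond made or broken, and all our interest lies in how the rings swing. Behind structures and energies stands OrbMol v2, a neural network potential. We put a single motion to it. The step is a turn around the bond that joins two aromatic rings, through the flat form. Let us walk around the axis and name what sits on each edge. Of the four atoms beside the axis, C10 bears a methoxy group, C11 bears a hydroxy group, C8 bears a hydroxy group and C6 bears a hydrogen. The ring with C4 also carries a phenyl group on the atom opposite C4 and a hydroxy group next to C10, while the ring with C12 carries a further hydroxy group next to C6. Going through the plane brings C10 past C6 and C11 past C8.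

What does the drawing leave open? How far do the rings stand apart in angle at each point, and does the axis stretch on the way through? Which contact is tightest on each edge, and do the groups there stay still? What does the passage cost, and do the ends of the path lie level?

We take the angles first. The twist of one ring against the other reads 2° at the saddle point, against about 55° in the first minimum and about 60° in the second minimum. At the saddle point the torsion angle C10-C4-C12-C8 comes to 178°. C4-C12 moves from 1.49 Å in the first minimum to 1.52 Å at the saddle point and to 1.49 Å in the second minimum. The angle C10-C4-C12 reads 121° in the transition structure, against 120° in the first minimum and 121° in the second minimum. Now we look along the edges. At the transition state, where C10 meets C6, O2···H6 is down to 1.88 Å. On the edge where C11 faces C8, the closest contact at the saddle point is H7···O1 at 1.56 Å. A turn about C11-O7 comes with the motion. The potential stands in for ωB97M-V/def2-TZVPD. With the shapes on the board, we turn to the energies. Energies are gas-phase electronic energy, counted from the first minimum. The path passes a saddle point 19.0 kcal/mol above the start. The path began from a single initial conformer. The second minimum sits 4.3 kcal/mol above the first. We also read off a return barrier of 14.7 kcal/mol. The passage with C10 facing C8 was not computed.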